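The bonds to be made, read from the labels of `Cl[C:8]#[N+:7][O-:9].CC[C:4](C)=[S:1]>>CC[C@@:4]1(C)[O:9][N:7]=[C:8](Cl)[S:1]1`, are C8-S1 and O9-C4; none is broken outright, while S1-C4 drops to a single bond and C8-N7 drops to a double bond.

The step drawn here, read from left to right, is a 1,3-dipolar cycloaddition of a nitrile oxide to a thiocarbonyl group.

Two molecules stand on the left side of the arrow. The nitrile oxide `Cl[C:8]#[N+:7][O-:9]` has chlorine on C8, a triple bond from C8 to N7, and O9 on N7, with a formal positive charge on N7 and a formal negative charge on O9. The thiocarbonyl partner `CC[C:4](C)=[S:1]` has a methyl and an ethyl group on C4, which is double-bonded to S1. One molecule stands on the right side, `CC[C@@:4]1(C)[O:9][N:7]=[C:8](Cl)[S:1]1`: a neutral ring of five atoms, S1, C4, O9, N7 and C8, in which the formal charges on N7 and O9 are gone. C4, with its methyl and ethyl groups and its ring bonds to S1 and O9, is a stereocentre in this product, and the drawing gives it one configuration.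

Energies, geometries and harmonic frequencies alike come from B3LYP-D3(BJ)/def2-SVP, gas phase; the class is one in which two molecules become one; each reaction energy is the difference between the separate, relaxed molecules of the two sides: what the product side has, less what the reactant side has; 298.15 K, every species an ideal gas at 1 atm. This step's reaction energy is -50.5 kcal/mol in electronic energy and -33.2 kcal/mol in free energy: a correction of +17.3 kcal/mol. +16.0 kcal/mol is the entropy term by itself: two freely moving molecules have become one, which trades translation and rotation for vibration; the rest of the correction, +1.3 kcal/mol, is zero-point energy and thermal enthalpy. Over all 22,021 computed steps in which two molecules become one, whatever their class, none larger than 28 non-hydrogen atoms, the correction has a median of +18.1 kcal/mol, and four in five lie between +16.1 kcal/mol and +19.7 kcal/mol; for a similar step of a class not counted here: add 18.1 kcal/mol to its electronic reaction energy; margin 2.0 kcal/mol. That count is mostly of cycloadditions, though, and a whole class of any kind can lie outside its margin, often at about 15 kcal/mol. Set apart as this class, 71 counted steps show a median correction of +16.5 kcal/mol, with +15.3 kcal/mol to +18.0 kcal/mol for four in five; the step told here stands inside that range. With the class known, add 16.5 kcal/mol to a further step's electronic reaction energy to get the one in free energy, with a margin of 1.5 kcal/mol, that range's farthest reach from its median; the two margins come from how far the corrections scatter; the error of the level itself is in neither. Here the rule by the count of molecules yields -32.4 kcal/mol and the calculation -33.2 kcal/mol: a gap of 0.8 kcal/mol, inside that rule's margin of 2.0 kcal/mol. With the class known, -50.5 kcal/mol plus 16.5 kcal/mol comes to -34.0 kcal/mol, which leaves 0.8 kcal/mol to the computed -33.2 kcal/mol, inside the class's margin of 1.5 kcal/mol; on this step neither rule is the closer. This step's electronic reaction energy is better taken from ωB97M-V/def2-TZVP, which on the same geometries gives -58.0 kcal/mol.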